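How high is the barrier on the way from left to right in `CC(C)C[CH2:7][C:3]Cl>>CC(C)C/[CH:7]=[CH:3]/Cl`?

The step drawn here, read from left to right, is a 1,2-shift of hydrogen in a singlet carbene.

What has to change? C3 carries the chlorine and, on the left, no hydrogen. C7 is its neighbour: it bears H7 and one further hydrogen, and it is joined to a chain that ends in two methyl groups. H7-C7 breaks, H7-C3 forms, and C7-C3 rises to a double bond. On the right, C3 and C7 each hold one hydrogen.

What are the end points for the migrating hydrogen? The two minima show H7-C7 at 1.12 Å at the reactant end of the path and H7-C3 at 1.09 Å at the product end of the path.

Where does H7 stand between its two carbons at the saddle point? The optimised structure has lengths of 1.33 Å for H7-C3 and 1.30 Å for H7-C7 at the transition state.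

How far has each bond come there? The yardstick needs naming first: by bond order is meant the Wiberg bond order in the IAO basis, by charge the IAO charge, at B3LYP-D3(BJ)/def2-SVP. H7-C3 has covered 44% of the way to its product bond order at the transition state, and H7-C7 has covered 47% of the way to its product bond order. The two forming and breaking bonds have made 46% of their change in bond order on average. The carbon-carbon link between the two centres carries a bond order of 1.46 for C7-C3.

Where does this structure lie between the two ends, and does the path pause on the way? The saddle point is central, and along the path the bonds change in one stage.

Which way does charge go as the hydrogen crosses? The starting point is H7 with a charge of 0.17 e at the reactant end of the path, beside C3 with a charge of -0.15 e. In the crossing structure the calculation has H7 with a charge of 0.24 e at the transition state, beside C3 with a charge of -0.28 e.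

That leaves the height asked about at the outset. Unless something else is named, an energy here is an electronic energy at M06-2X/def2-TZVP on geometries from B3LYP-D3(BJ)/def2-SVP in the gas phase and a barrier is counted from the minimum at the reactant end of the path. The climb comes out as a barrier of 7.3 kcal/mol above the minimum at the reactant end of the path, in electronic energy at M06-2X/def2-TZVP//B3LYP-D3(BJ)/def2-SVP in the gas phase.

And where does the step end? The path closes with a reaction energy of -61.4 kcal/mol between the minima at the two ends of the path, in electronic energy at M06-2X/def2-TZVP//B3LYP-D3(BJ)/def2-SVP in the gas phase.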